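`CCC(=O)[C@:1]1(C)[CH:5]=[CH:9][CH2:8][S:4]1(=O)=O`

C1 carries a methyl group and a propanoyl group and is bonded to the sulfonyl sulfur S4, as drawn in `CCC(=O)[C@:1]1(C)[CH:5]=[CH:9][CH2:8][S:4]1(=O)=O>>CCC(=O)/[C:1](C)=[CH:5]/[CH:9]=[CH2:8].O=[S:4]=O`. As drawn, from left to right, this step is a cheletropic loss of sulfur dioxide from a 3-sulfolene to a diene. The left side is one molecule, `CCC(=O)[C@:1]1(C)[CH:5]=[CH:9][CH2:8][S:4]1(=O)=O`, with a five-membered ring made of one sulfur and four carbons. C1 is a stereocentre with four different partners: S4, C5, the methyl carbon and the carbonyl carbon of the propanoyl group. S4 holds two oxygens, each by a double bond, and its other ring neighbour is C8, a methylene carbon joined to C9. C5 and C9 each bear one hydrogen and share the ring double bond. The right side is two molecules: the open-chain ketone `CCC(=O)/[C:1](C)=[CH:5]/[CH:9]=[CH2:8]` and sulfur dioxide, `O=[S:4]=O`. C1-S4 and C8-S4 are both gone on that side, and S4 leaves with its two oxygens. No pair of atoms has a bond here that was absent on the left. C1-C5 rises to a double bond, C9-C8 rises to a double bond, and C5-C9 drops to a single bond. The propanoyl and methyl groups now stand on C1 at one end of the diene, and C8 is a terminal methylene at the other. C1 has three partners on this side and is a stereocentre no longer. Both levels are run on one set of geometries, from B3LYP-D3(BJ)/def2-SVP; a reaction energy is the difference between the separate, relaxed molecules of the two sides; the comparison is of electronic energies in the gas phase. At B3LYP-D3(BJ)/def2-SVP this step's reaction energy is 5.5 kcal/mol; at ωB97M-V/def2-TZVP it is 13.8 kcal/mol; that is a shift of +8.3 kcal/mol. For this class (493 counted steps), the shift has its median at +8.8 kcal/mol; +7.6 kcal/mol to +10.1 kcal/mol holds eight of ten; this step is among those counted and lies inside that span. For a further step of this class, add 8.8 kcal/mol to its reaction energy at B3LYP-D3(BJ)/def2-SVP to estimate the one at ωB97M-V/def2-TZVP, give or take 1.3 kcal/mol, that span's farthest reach from its median; such a margin covers the move from one level to the other and says nothing of the error left at the second. This step by the rule: 5.5 kcal/mol plus 8.8 kcal/mol comes to 14.3 kcal/mol; the calculation at ωB97M-V/def2-TZVP has 13.8 kcal/mol; the difference, 0.5 kcal/mol, is inside the margin.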